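Let us begin with what the forecaster could see: two structures, the bonds that change, the level, the medium and what was asked. It could not see a single energy, length or charge from the calculation, and we keep that in mind as we work along the board.

We write the step as it stands: `N#Cc1cccc([C:8]#[N+:2][O-:5])c1.C1CC1[C:6]#[CH:4]>>N#Cc1cccc(-[c:8]2[n:2][o:5][cH:4][c:6]2C2CC2)c1`. The step drawn here, read from left to right, is a 1,3-dipolar cycloaddition of a nitrile oxide to an alkyne. Partner A is `N#Cc1cccc([C:8]#[N+:2][O-:5])c1`, which bears N2, O5 and C8, and partner B is `[CH:4]#[C:6]C1CC1`, which bears C4 and C6.

Reading the drawing from left to right, C8 carries the aryl ring with its cyano group, and N2 stands between C8 and O5. In the other molecule, C4 is the terminal carbon of the triple bond, and C6 carries the cyclopropyl group. Two bonds form, C8-C6 and O5-C4, and they close a ring of five atoms: C8, N2, O5, C4 and C6.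

What should the saddle point look like from these structures alone? The forecaster judged the carbon-carbon interaction to be the stronger of the two, and it expected C8-C6 to be the shorter contact at the transition state. The forecaster thought that the imbalance between the two contacts would be moderate. The carbon-oxygen contact was therefore expected to be the longer one.

The forecaster then turned to the height of the climb. It reasoned that the dipole would be reactive and that the terminal end of the alkyne would be open to attack. The preformed complex was expected to lower the reference, and the cyano group on the ring was expected to help slightly. The forecaster inferred a single figure for the climb from the complex. It also expected a strongly exothermic step, and it concluded that the transition state would be early, with both forming bonds still long relative to their product values.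

With those expectations on the board, we turn to the computed path. The path has a single stage. We look first at the saddle point and its two new contacts.

The optimised structure has a C8-C6 distance of 2.26 Å at the transition state; the forecast of 2.17 Å for C8-C6 is 0.09 Å shorter than the calculated value and counts as a hit. On the oxygen side we find an O5-C4 distance of 2.27 Å. The forecast of 2.42 Å for O5-C4 is 0.15 Å longer than the calculated value and counts as a hit. For comparison, we write a C8-C6 distance of 1.44 Å at the product end of the path and an O5-C4 distance of 1.34 Å beside them.

Distances are one measure, and electron counts between atoms are another. Charges are IAO charges and bond orders are Wiberg bond orders in the IAO basis, at B3LYP-D3(BJ)/def2-SVP. The two new contacts carry a C8-C6 bond order of 0.26 at the transition state and an O5-C4 bond order of 0.22. The bonds of the original framework stand at an N2-O5 bond order of 1.43, a C8-N2 bond order of 2.07 and a C6-C4 bond order of 2.56. C8-C6 stands at 22% of its change in bond order, and O5-C4 stands at 19% of its change in bond order. On average the two forming bonds stand at 20% of their change in bond order. At the transition state, C8-C6 and O5-C4 are about equally far along. Regarding the position of the saddle point along the path, the blind forecast that the transition state would be early holds: the saddle point is early.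

What has happened to the charge by this point? On the oxygen we set -0.35 e on O5 at the reactant end of the path beside -0.29 e on O5 at the transition state. On the terminal carbon we set -0.25 e on C4 at the reactant end of the path beside -0.19 e on C4 at the transition state. Partner A has taken up 0.03 e of charge at the transition state, and partner B has given up 0.03 e of charge at the transition state. The frontier orbitals of the two separate partners come next on the board. The gap from the HOMO of partner A to the LUMO of partner B at B3LYP-D3(BJ)/def2-SVP, 7.9 eV, is larger than the gap from the HOMO of partner B to the LUMO of partner A at B3LYP-D3(BJ)/def2-SVP, 4.6 eV.

Now we come to the energies. Here the level is ωB97M-V/def2-TZVP//B3LYP-D3(BJ)/def2-SVP in the gas phase, energies are told in electronic energy and a barrier is measured from the complex of the two partners, save where something else is named. What does reaching the saddle point cost each partner? The electronic distortion energy of partner B at B3LYP-D3(BJ)/def2-SVP in the gas phase, 7.3 kcal/mol, is smaller than that of partner A, 18.8 kcal/mol. Against that cost we write an electronic interaction energy of -14.9 kcal/mol between the two distorted partners at the transition state at B3LYP-D3(BJ)/def2-SVP in the gas phase. For the whole step, the calculation arrives at a reaction energy of -77.9 kcal/mol at ωB97M-V/def2-TZVP//B3LYP-D3(BJ)/def2-SVP in the gas phase, in electronic energy, between the minima at the two ends of the path. Counting from the separated molecules, we have an 11.1 kcal/mol barrier at B3LYP-D3(BJ)/def2-SVP in the gas phase, in electronic energy, above the separated molecules. The height we have been working toward is a 21.6 kcal/mol barrier at ωB97M-V/def2-TZVP//B3LYP-D3(BJ)/def2-SVP in the gas phase, in electronic energy, above the complex of the two partners. The blind forecast of 13.0 kcal/mol for the barrier in electronic energy above the complex of the two partners at ωB97M-V/def2-TZVP//B3LYP-D3(BJ)/def2-SVP in the gas phase lies 8.6 kcal/mol under the calculated value.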